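What bonds change in `C[Se@@:1](=[O:8])[CH2:7]/[CH:6]=[CH:9]/c1ccccn1>>C[Se:1][O:8][C@@H:9](c1ccccn1)[CH:6]=[CH2:7]`, and how high is the barrier of this step?

One bond has to be made and one has to be broken: C9-O8 is made and C7-Se1 is broken. As drawn, from left to right, this step is a [2,3]-sigmatropic rearrangement of an allylic sulfoxide or selenoxide (the Mislow-Evans type).

Let us read the reactant, `C[Se@@:1](=[O:8])[CH2:7]/[CH:6]=[CH:9]/c1ccccn1`, atom by atom. Se1 is the centre of the selenoxide: it carries a methyl group, the oxygen O8 through a double bond, and the methylene carbon C7. C7 is joined to C6, and C6 is joined to C9 through a carbon-carbon double bond, so C7, C6 and C9 make up the allyl chain. As drawn, that double bond is trans, with C7 at one end and the pyridine ring at the other on opposite sides. C9 carries one hydrogen and the pyridine ring, a six-membered ring joined to C9 at the carbon next to the ring nitrogen. That nitrogen stands outside the bonds that change. Se1 is a stereocentre as drawn.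

Now the changes. O8 stays on Se1 and reaches C9, the end of the allyl chain that Se1 does not touch in the reactant: C9-O8 forms. At the other end, C7-Se1 breaks. Se1-O8 drops to a single bond. C9-C6 drops to a single bond, and C6-C7 rises to a double bond. At the saddle point the reacting atoms Se1, O8, C9, C6 and C7 form a ring of five atoms.

The product, `[CH2:7]=[CH:6][C@@H:9]([O:8][Se:1]C)c1ccccn1`, has a new vinyl group with C7 as its methylene end, and a new oxygen link from C9 to Se1. C9 now bears O8, C6, the pyridine ring and one hydrogen, and it is the stereocentre as drawn. Se1 now bears the methyl group and O8.

Both barriers are electronic energies in the gas phase, counted from the reactant at its lowest located minimum, on geometries from B3LYP-D3(BJ)/def2-SVP. This step's barrier is 8.4 kcal/mol at B3LYP-D3(BJ)/def2-SVP and 16.9 kcal/mol at ωB97M-V/def2-TZVP: it moves by +8.5 kcal/mol. For that change the class's median is +12.1 kcal/mol over 63 steps computed alike; eight of ten lie between +7.2 kcal/mol and +13.2 kcal/mol; this step lies inside that span. For a next step of this class computed alike: add the class's median to the barrier at B3LYP-D3(BJ)/def2-SVP and allow for 4.9 kcal/mol: in eight of ten or more of these steps the sum lay that near the barrier at ωB97M-V/def2-TZVP. This step's own sum, 20.5 kcal/mol, misses its barrier at ωB97M-V/def2-TZVP by 3.6 kcal/mol: within the allowance; with nothing added the two barriers lie 8.5 kcal/mol apart; this step is itself among the 63 steps counted.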